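On seeing `C[C@@:5](N)([C:1]#N)[CH2:3][C:4]#N>>C[C@:5](N)([C:4]#N)[CH2:3][C:1]#N`, the forecaster thought of two cyano groups changing places in a single event. Read the drawing the way you would read any substrate. C5 carries a methyl group, an amino group and the cyano group whose carbon is C1. Its neighbour C3 is a methylene carrying the other cyano group, whose carbon is C4. Four bonds are involved: two form and two break. C5-C1 breaks and C3-C4 breaks, while C5-C4 forms and C3-C1 forms. The carbons C1, C3, C4 and C5 are the reacting atoms, and they make a ring of four atoms at the transition state.

The forecaster reasoned that the two ends would be the same compound, with the configuration at C5 inverted. The forecaster argued from symmetry that the saddle point would sit midway between them. Each moving carbon should then stand between C3 and C5 at roughly equal distances. The forecaster expected C3-C4 and C5-C4 to be essentially equal. Both should be stretched beyond a normal single bond. The forecaster reasoned that a cyano carbon can reach across two centres at once through its pi system. The forecaster judged that the cost would lie in loosening two carbon-carbon single bonds while two new ones take shape. The barrier was guessed from that cost.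

What does the calculation say, starting from the bonds that must go? The path opens with C5-C1 measuring 1.49 Å at the reactant end of the path and C3-C4 measuring 1.46 Å. Now for the saddle point itself. The optimised structure there has a single imaginary frequency of 699i cm-1.

Start with the new bond on C5. The calculation has C5-C4 measuring 2.42 Å at the transition state, and the forecast of 1.95 Å for C5-C4 came out 0.47 Å too short. For the old bond on C3, the structure shows C3-C4 measuring 2.07 Å. The forecast of 1.95 Å for C3-C4 came out 0.12 Å too short, which counts as a hit. The cyano carbon C1 has its own pair of distances: C5-C1 measuring 2.42 Å and C3-C1 measuring 2.07 Å. The guess of essentially equal distances did not hold: each moving carbon stands further from C5 than from C3. Set side by side, C5-C1 at the transition state, 2.42 Å, is longer than C3-C4, 2.07 Å. And where do the new bonds end up? The product end of the path has C5-C4 measuring 1.49 Å at the product end of the path and C3-C1 measuring 1.46 Å.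

Lengths leave open how much bonding each contact still holds. By bond order is meant the Wiberg bond order in the IAO basis, by charge the IAO charge, at B3LYP-D3(BJ)/def2-SVP. At C5 the structure has a C5-C4 bond order of 0.07 at the transition state and a C5-C1 bond order of 0.07. At C3 it has a C3-C1 bond order of 0.41 and a C3-C4 bond order of 0.41. Each bond can also be set against the whole change it has to make. C5-C4 stands at 7% of its change in bond order, and C5-C1 stands at 93% of its change in bond order. C3-C1 stands at 39% of its change in bond order, and C3-C4 stands at 61% of its change in bond order. On average the four forming and breaking bonds stand at 50% of their change in bond order. The blind forecast that the transition state would be central holds: the saddle point is central. As for the course of the change, along the path the bonds change in one stage.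

Which contacts do the moving at the saddle point? C3-C1 makes up 47% of the stretching of the four forming and breaking bonds in the imaginary mode, and C3-C4 makes up 47% of the stretching of the four forming and breaking bonds in the imaginary mode. And what of the two cyano carbons and their charges? For C1 the path has a charge of 0.08 e on C1 at the reactant end of the path and then a charge of -0.22 e on C1 at the transition state. For C4 it has a charge of 0.13 e on C4 at the reactant end of the path and then a charge of -0.22 e on C4 at the transition state.

That leaves the energy, the figure a synthetic chemist asks for at the start. Energies are given in electronic energy at ωB97M-V/def2-TZVP//B3LYP-D3(BJ)/def2-SVP in the gas phase, unless something else is named, and a barrier is counted from the minimum at the reactant end of the path. The step has a reaction energy in electronic energy between the minima at the two ends of the path at ωB97M-V/def2-TZVP//B3LYP-D3(BJ)/def2-SVP in the gas phase that comes to 0.0 kcal/mol. The climb itself comes out as an 87.6 kcal/mol barrier in electronic energy above the minimum at the reactant end of the path at ωB97M-V/def2-TZVP//B3LYP-D3(BJ)/def2-SVP in the gas phase. The blind forecast of 42.0 kcal/mol for the barrier in electronic energy above the minimum at the reactant end of the path at ωB97M-V/def2-TZVP//B3LYP-D3(BJ)/def2-SVP in the gas phase came out 45.6 kcal/mol too low.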